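The starting structure `O=[C:8]1[CH:9]=[C:2](c2ccccc2)[C@H:6]1C(F)(F)F` is a four-membered ring with a carbonyl group at C8. C8 is bonded to C9 and to C6. C9 carries one hydrogen and a double bond to C2, and C2 carries the phenyl group. C6 carries one hydrogen and the trifluoromethyl group, and it stands next to C2, the carbon with the phenyl group. To open the ring, C8-C6 breaks. In the same step C8-C9 rises to a double bond, C2-C6 rises to a double bond and C9-C2 drops to a single bond. The labelled change on the Z-alkene path is `O=[C:8]1[CH:9]=[C:2](c2ccccc2)[C@H:6]1C(F)(F)F>>O=[C:8]=[CH:9]/[C:2](c1ccccc1)=[CH:6]/C(F)(F)F`, and that on the E-alkene path is `O=[C:8]1[CH:9]=[C:2](c2ccccc2)[C@@H:6]1C(F)(F)F>>O=[C:8]=[CH:9]/[C:2](c1ccccc1)=[CH:6]\C(F)(F)F`. The starting structures in these drawings are mirror images, but either enantiomer can take either path.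

The bonds that change are the same on both paths, and each path goes by the name of the alkene it gives. In the Z-alkene product `O=[C:8]=[CH:9]/[C:2](=[CH:6]/C(F)(F)F)c1ccccc1` the trifluoromethyl group stands on the side of the new double bond that holds the phenyl group. In the E-alkene product `O=[C:8]=[CH:9]/[C:2](=[CH:6]\C(F)(F)F)c1ccccc1` it stands on the side that holds C9.

The forecaster pictured the two paths as the two senses of rotation at C6. It reasoned that the trifluoromethyl group would swing inward toward the ketene end on the E-alkene path and outward on the Z-alkene path. The forecaster argued that the outward sense would push that group beside the phenyl group on C2. It reasoned that this transition state would already feel the eclipsing of the Z-alkene product. The forecaster judged that an inward group would meet little resistance near a ketene end straightening away. The forecaster thought that the inward trifluoromethyl group could accept density from the breaking sigma bond. The forecaster expected that the E-alkene path would have the lower barrier.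

Energies are given in electronic energy at ωB97M-V/def2-TZVP//B3LYP-D3(BJ)/def2-SVP in the gas phase, unless something else is named, and a barrier is counted from the reactant at its lowest located minimum. For the barriers of the two paths, the blind forecast that the E-alkene path would have the lower barrier does not hold: the barrier in electronic energy above the reactant at its lowest located minimum at ωB97M-V/def2-TZVP//B3LYP-D3(BJ)/def2-SVP in the gas phase on the Z-alkene path, 26.1 kcal/mol, and that on the E-alkene path, 27.1 kcal/mol, are about the same.

The saddle points themselves can now be described with some precision. Bond orders are Wiberg bond orders in the IAO basis and charges are IAO charges, at B3LYP-D3(BJ)/def2-SVP. How far has C8-C6 travelled at each saddle point? C8-C6 stands at 60% of its change in bond order at the Z-alkene transition state, and C8-C6 stands at 65% of its change in bond order at the E-alkene transition state. On the position of the saddle points along the path, the transition state is late in both paths. The charges at the two ends of the breaking bond come next: the two paths are about the same in the charge on C8 and the charge on C6, all at the transition state.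

Setting the two barriers side by side, the barrier in electronic energy above the reactant at its lowest located minimum at ωB97M-V/def2-TZVP//B3LYP-D3(BJ)/def2-SVP in the gas phase of the E-alkene path and that of the Z-alkene path lie 1.0 kcal/mol apart, which counts as about the same. The Z-alkene path and the E-alkene path lie too close to name a winner.

Each path ends at its own alkene geometry, and the two products can be compared as well: the reaction energy in electronic energy between the separate, relaxed molecules of the two sides at ωB97M-V/def2-TZVP//B3LYP-D3(BJ)/def2-SVP in the gas phase on the Z-alkene path, 4.4 kcal/mol, is higher than that on the E-alkene path, 1.0 kcal/mol. A final comparison concerns the energies from the geometry optimisations: the barrier in electronic energy above the reactant at its lowest located minimum at B3LYP-D3(BJ)/def2-SVP in the gas phase on the Z-alkene path, 23.8 kcal/mol, is lower than that on the E-alkene path, 25.3 kcal/mol.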